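The question is which bonds change in `C[c:7]1[n:11][cH:10][cH:4][n:2][n:1]1.CC(=O)O[CH:9]=[CH2:3]>>CC(=O)O[C@@H:9]1[C@:7]2(C)[N:11]=[CH:10][C@@H:4]([N:2]=[N:1]2)[CH2:3]1`, and what barrier this step carries.

The azine `C[c:7]1[n:11][cH:10][cH:4][n:2][n:1]1` has one substituent, a methyl group on C7, and C7 stands between the ring nitrogens N1 and N11. C4, the other reacting carbon of the azine, bears a hydrogen and stands between N2 and C10; C10 bears a hydrogen as well. Two ring atoms separate C7 from C4 on either side: N1 and N2 on one, N11 and C10 on the other. The alkene `[CH2:3]=[CH:9]OC(C)=O` is vinyl acetate. Its C9 bears a hydrogen and the oxygen of the acetate group, and its C3 is an unsubstituted methylene end.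

The step drawn here, read from left to right, is a Diels-Alder reaction of an azine with an alkene.

Two bonds form, C7-C9 and C4-C3, and none breaks. The methyl-bearing C7 is joined to the oxygen-bearing C9, and the hydrogen-bearing C4 is joined to the methylene end C3. In the alkene, C9-C3 drops to a single bond. In the azine ring, C7-N1, C7-N11, N2-C4 and C10-C4 each drop to a single bond, while N1-N2 and N11-C10 each rise to a double bond.

The product `CC(=O)O[C@H:9]1[CH2:3][C@H:4]2[CH:10]=[N:11][C@:7]1(C)[N:1]=[N:2]2` is bicyclic, with C7 and C4 as bridgeheads and three two-atom bridges between them: the azo unit N1-N2, the imine unit N11-C10 and the saturated unit C9-C3. C7 now bears the methyl group and three ring bonds to N1, N11 and C9; C4 bears its hydrogen and ring bonds to N2, C10 and C3.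

Geometries from B3LYP-D3(BJ)/def2-SVP; on them electronic energies in the gas phase, barriers from the separated molecules.

From B3LYP/def2-SVP to B3LYP-D3(BJ)/def2-SVP this step's barrier goes from 30.1 kcal/mol to 19.0 kcal/mol: by -11.1 kcal/mol.

Eight of ten of the 221 steps of its class computed alike show a move between -12.2 kcal/mol and -9.5 kcal/mol, with a median of -10.9 kcal/mol: this step lies inside that span.

What to allow for on a next step of this class computed alike: 1.4 kcal/mol around the barrier at B3LYP/def2-SVP with the class's median added, as in eight of ten or more of these steps.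

On this step itself 30.1 kcal/mol with the median added gives 19.2 kcal/mol, 0.2 kcal/mol from the 19.0 kcal/mol at B3LYP-D3(BJ)/def2-SVP: within that allowance.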